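`O=[C:6]=[C:4](O)[CH2:5][CH:3]=O`

One bond has to be made and one has to be broken: C6-C3 forms and C3-C5 breaks. In the reactant `O=[C:6]=[C:4](O)[CH2:5][CH:3]=O` the aldehyde carbon C3 hangs on the methylene carbon C5, which is bonded to C4; C4 carries the hydroxyl group and is doubly bonded to the ketene carbon C6. In the product `O=[C:6]([CH:3]=O)[C:4](O)=[CH2:5]` the formyl group stands on C6. Within the same step C4-C5 rises to a double bond and C6-C4 drops to a single bond, so C5 ends as a terminal methylene group and C6 as a ketone carbonyl carbon. The formyl group thus passes from C5 to C6 across C4, and at the saddle point the reacting atoms C3, C5, C4 and C6 form a ring of four atoms. The saddle point and the minima on both sides of it were optimised at B3LYP-D3(BJ)/def2-SVP; each of the other levels enters as a single point on those structures. How high is the barrier of this shift, and how does the number differ with the level at which it is evaluated? A convention comes before any energy: what follows is electronic energy at B3LYP-D3(BJ)/def2-SVP in the gas phase wherever nothing else is named, with each barrier counted from the minimum at the reactant end of the path. For the migration of the formyl group, keeping the structures of the saddle point and of the minima on both sides as B3LYP-D3(BJ)/def2-SVP gave them, the barrier in electronic energy above the minimum at the reactant end of the path in the gas phase is 50.9 kcal/mol at B3LYP-D3(BJ)/def2-SVP, 51.4 kcal/mol at B3LYP/def2-SVP and 55.2 kcal/mol at ωB97M-V/def2-TZVP. What does the step give back once the product minimum is reached? At the geometry's own level the calculation finds a reaction energy in electronic energy between the minima at the two ends of the path at B3LYP-D3(BJ)/def2-SVP in the gas phase that comes to -12.7 kcal/mol. The single points of the second level yield a reaction energy in electronic energy between the minima at the two ends of the path at B3LYP/def2-SVP//B3LYP-D3(BJ)/def2-SVP in the gas phase that comes to -12.2 kcal/mol. The third level has a reaction energy in electronic energy between the minima at the two ends of the path at ωB97M-V/def2-TZVP//B3LYP-D3(BJ)/def2-SVP in the gas phase that comes to -10.2 kcal/mol. The barriers can now be set against the value of the geometry's own level, in the same order of levels. For the formyl shift, going from B3LYP-D3(BJ)/def2-SVP to B3LYP/def2-SVP//B3LYP-D3(BJ)/def2-SVP, in electronic energy in the gas phase, moves the barrier, counted from the minimum at the reactant end of the path, by 0.5 kcal/mol, which counts as about the same. For the same saddle point, going from B3LYP-D3(BJ)/def2-SVP to ωB97M-V/def2-TZVP//B3LYP-D3(BJ)/def2-SVP, in electronic energy in the gas phase, raises the barrier, counted from the minimum at the reactant end of the path, by 4.2 kcal/mol.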